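`C[Si](C)(C)C[C:5]1=[CH:2][CH2:3][O:9][S@@:6](=O)[CH2:1]1`

A trimethylsilylmethyl group sits on C5, the ring carbon that carries the double bond to C2, and the neighbouring ring carbon C1 is a plain methylene joined to sulfur. The reaction as drawn is `C[Si](C)(C)C[C:5]1=[CH:2][CH2:3][O:9][S@@:6](=O)[CH2:1]1>>C[Si](C)(C)C[C:5]([CH:2]=[CH2:3])=[CH2:1].O=[S:6]=[O:9]`. As drawn, from left to right, this step is a retro-hetero-Diels-Alder loss of sulfur dioxide from a sultine to a diene. The reactant is a six-membered ring that runs from C5 through C2, C3, O9, S6 and C1 and back to C5. C2 bears one hydrogen. C3 is a methylene joined to the ring oxygen O9. S6 stands between O9 and C1 and carries a second oxygen outside the ring, drawn with a double bond, and the sulfur is drawn as a stereocentre. The silicon stands outside the ring, one carbon away from C5, and none of its bonds changes. Two bonds break: C1-S6, the carbon-sulfur bond, and C3-O9, the carbon-oxygen bond. C1 gives up its sulfur and C3 gives up its oxygen. C1-C5 rises to a double bond, and C2-C3 rises to a double bond. C5-C2 drops to a single bond. O9-S6 rises to a double bond. At the saddle point the reacting atoms form a ring of six atoms, and the shape is endo. The ring of the reactant is gone in the products: sulfur dioxide leaves with S6 bonded to its two oxygens and to no carbon, and the open chain left behind has methylene ends at C1 and C3, with the trimethylsilylmethyl group still on C5. Barriers from the reactant at its lowest located minimum, in electronic energy, in the gas phase, on geometries optimised at B3LYP-D3(BJ)/def2-SVP. 19.5 kcal/mol at B3LYP-D3(BJ)/def2-SVP, 14.3 kcal/mol at B3LYP-D3(BJ)/def2-TZVP: this step's barrier moves by -5.2 kcal/mol between the two. The 105 steps of its class computed alike show -4.7 kcal/mol in the median for that change, eight of ten between -5.3 kcal/mol and -3.3 kcal/mol: this step lies inside that span. A next step of this class computed alike: its barrier at B3LYP-D3(BJ)/def2-SVP plus the class's median, give or take 1.4 kcal/mol, is what to expect at B3LYP-D3(BJ)/def2-TZVP: it held in eight of ten or more of these steps. On this step itself 19.5 kcal/mol with the median added gives 14.8 kcal/mol, 0.5 kcal/mol from the 14.3 kcal/mol at B3LYP-D3(BJ)/def2-TZVP: within that allowance; taken as it is, the barrier at B3LYP-D3(BJ)/def2-SVP misses that at B3LYP-D3(BJ)/def2-TZVP by 5.2 kcal/mol; this step is one of the 105 steps counted.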